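The question is which labelled atoms join in `COC(=O)C[N+:4](=[CH2:8])[O-:6].N#CC[CH:3]=[CH2:1]>>COC(=O)C[N:4]1[CH2:8][CH2:1][C@H:3](CC#N)[O:6]1`, and what the atoms of the new ring carry. On the left, `[CH2:8]=[N+:4]([O-:6])CC(=O)OC` has C8 as a methylene end, double-bonded to N4; N4 bears a formal positive charge, the oxygen O6 with its formal negative charge, and a methylene group that leads to a methyl ester. In `[CH2:1]=[CH:3]CC#N`, C1 is a methylene end, double-bonded to C3, and C3 carries one hydrogen and the cyanomethyl group. As drawn, from left to right, this step is a 1,3-dipolar cycloaddition of a nitrone to an alkene. On the product side, `COC(=O)C[N:4]1[CH2:8][CH2:1][C@H:3](CC#N)[O:6]1` has two new bonds: C8-C1 forms between the methylene end of the nitrone and the methylene end of the alkene, and O6-C3 forms between the oxygen and the substituted alkene carbon. These two bonds close a ring of five atoms, running N4, C8, C1, C3, O6 and back to N4. C8-N4 drops to a single bond, and C1-C3 drops to a single bond. The formal charges on N4 and O6 are absent from the product. C3 holds O6, C1, a hydrogen and the cyanomethyl group, and is drawn as a stereocentre of defined configuration. One set of geometries, optimised at B3LYP-D3(BJ)/def2-SVP, serves both levels; the energies are electronic, in the gas phase; a reaction energy is the difference between the separate, relaxed molecules of the two sides. The reaction energy of this step is -37.2 kcal/mol at B3LYP-D3(BJ)/def2-SVP, -29.2 kcal/mol at B3LYP-D3(BJ)/def2-TZVP, a shift of +8.0 kcal/mol. Within the class, over 482 counted steps, the median shift is +7.3 kcal/mol, with eight of ten between +6.2 kcal/mol and +8.4 kcal/mol; among those counted, this step lies inside that span. For a further step of this class, its reaction energy at B3LYP-D3(BJ)/def2-SVP plus 7.3 kcal/mol stands for the one at B3LYP-D3(BJ)/def2-TZVP; 1.1 kcal/mol is the margin (how far that span reaches from its median); the margin is on the shift between the two levels alone, not on how accurate either level is. Worked on this step, -37.2 kcal/mol plus 7.3 kcal/mol makes -29.9 kcal/mol, where B3LYP-D3(BJ)/def2-TZVP gives -29.2 kcal/mol, a gap of 0.7 kcal/mol, inside the margin.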